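Notes to self, straight from the drawing. In the ring of `C[C@@H:6]1[C:9](=O)[O:1][CH2:5][CH:2]=[C:8]1c1ccccc1`, C6 carries a methyl group and one hydrogen, C8 carries a phenyl group, and C9 is the carbonyl carbon of the ester group. The step as drawn: `C[C@@H:6]1[C:9](=O)[O:1][CH2:5][CH:2]=[C:8]1c1ccccc1>>C/[CH:6]=[C:8](\c1ccccc1)[CH:2]=[CH2:5].O=[C:9]=[O:1]`. As drawn, from left to right, this step is a retro-hetero-Diels-Alder loss of carbon dioxide from a 3,6-dihydro-2-pyranone to a diene.

The ring of the reactant has six members and runs C6, C9, O1, C5, C2, C8. C5 is a methylene carbon bonded to the ester oxygen O1, and C2 carries one hydrogen. Two bonds break: C6-C9 and C5-O1. This opens the ring and gives two molecules: `O=[C:9]=[O:1]`, which holds C9 and O1, and the diene `[CH2:5]=[CH:2]/[C:8](=[CH:6]/C)c1ccccc1`, which holds the other four ring atoms. O1-C9 rises to a double bond, which gives C9 two double bonds to oxygen. C6-C8 rises to a double bond, C2-C5 rises to a double bond, and C8-C2 drops to a single bond. C6, a stereocentre in the reactant, is a doubly bonded carbon in the diene, and C5 is the methylene end of the diene.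

As its zero a barrier has the reactant at its lowest located minimum; no structure was relaxed in a solvent model: each such model acts on the gas-phase geometries as they are; the barriers told here are electronic energies, all at B3LYP-D3(BJ)/def2-SVP. This step's barrier is 37.6 kcal/mol in the gas phase and 36.7 kcal/mol in a conductor-like polarizable continuum model of toluene: the change of medium shifts the barrier by -0.9 kcal/mol. Looking at all 493 counted steps of this class, the median shift of the barrier is -1.2 kcal/mol; eight of ten lie between -2.2 kcal/mol and -0.4 kcal/mol; this step, itself counted, lies within that span. Turning to a further step of this class, the estimate of the barrier in the conductor-like model of toluene is the value in the gas phase less 1.2 kcal/mol; the margin on that is 1.0 kcal/mol, the farthest that the span runs from its median; no error of a continuum model is in that margin, only the spread of the shift; at 1.0 kcal/mol the margin is over half of the median's 1.2 kcal/mol: the rule says which way the barrier shifts rather than how far. This step's barrier by the rule is 37.6 kcal/mol less 1.2 kcal/mol, which is 36.4 kcal/mol; computed in the conductor-like model of toluene, the barrier is 36.7 kcal/mol; the two lie 0.3 kcal/mol apart, inside the margin; without the 1.2 kcal/mol of the rule the gap is 0.9 kcal/mol.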